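What strikes the eye in `[H]/N=[C:3](/C)[C:4](C)(C)[NH:7][CH3:2]>>C[C-:4](C)[NH+:7]=[CH2:2].[H]/N=[CH:3]/C`? The forecaster pictured C2, N7, C4, C3 and H2 as a cyclic array that would be awkward for a hydrogen transfer. It reasoned that this array would offer little relief along the way. As drawn, C4 carries two methyl groups, the imine carbon C3 and the nitrogen N7, and H2 starts on the methyl carbon C2 at N7. On the right stand two separate molecules: one has a formal negative charge on C4 and a formal positive charge on N7, and the other holds the former H2 on C3.

What should the right-hand side cost? The forecaster argued that the isolated fragment with its charges on C4 and N7 would gain little stabilization beyond the adjacent iminium. It reasoned that the change at C3, from one imine to another, would be about neutral in energy. The forecaster concluded that the reaction should be strongly endothermic.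

Where should the transition state sit, and how hard should the step be? The forecaster inferred that an endothermic step of this kind should have a late transition state, one resembling the two products. The forecaster thought that the two methyl groups on C4 would help a little, but it judged that help too weak for an easy step. It concluded that the step would be hard, and it put a definite figure on the barrier. It also expected C4-C3 to be stretched beyond a normal single bond, and it expected C3-H2 to be well formed by that point.

How high is the climb? Unless something else is named, an energy here is an electronic energy at ωB97M-V/def2-TZVP on geometries from B3LYP-D3(BJ)/def2-SVP in the gas phase, and a barrier is counted from the minimum at the reactant end of the path. The calculation finds a single imaginary frequency of 933i cm-1, and the path runs in one stage. The step as a whole comes to a 48.6 kcal/mol reaction energy in electronic energy between the minima at the two ends of the path at ωB97M-V/def2-TZVP//B3LYP-D3(BJ)/def2-SVP in the gas phase. On the geometries optimised at B3LYP-D3(BJ)/def2-SVP, the saddle point's and those of the minima on both sides, the barrier in electronic energy above the minimum at the reactant end of the path in the gas phase comes to 64.4 kcal/mol at B3LYP-D3(BJ)/def2-SVP, 72.5 kcal/mol at M06-2X/def2-TZVP and 73.3 kcal/mol at ωB97M-V/def2-TZVP. The blind forecast of 58.0 kcal/mol for the barrier in electronic energy above the minimum at the reactant end of the path at ωB97M-V/def2-TZVP//B3LYP-D3(BJ)/def2-SVP in the gas phase came out 15.3 kcal/mol too low.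

What do the bonds look like along the way? The optimised structures start with C4-C3 at 1.56 Å at the reactant end of the path, and beside it stands C2-H2 at 1.11 Å. Next comes C4-C3 at 2.18 Å at the transition state. The forecast of 2.25 Å for C4-C3 came out 0.07 Å too long, which counts as a hit.

And the moving hydrogen? The side it departs from has C2-H2 at 1.56 Å. The receiving side has C3-H2 at 1.29 Å. The forecast of 1.40 Å for C3-H2 came out 0.11 Å too long.

Which motions make up the imaginary mode? Of the stretching of the three forming and breaking bonds in the imaginary mode, C2-H2 makes up 50%. Of the stretching of the three forming and breaking bonds in the imaginary mode, C3-H2 makes up 47%. Of the stretching of the three forming and breaking bonds in the imaginary mode, C4-C3 makes up 3%.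

How far has the whole change come at the saddle point? The charges are IAO charges and the bond orders are of Wiberg's kind, in the IAO basis, at B3LYP-D3(BJ)/def2-SVP. The computed structure has a C3-H2 bond order of 0.59 at the transition state, along with a C4-N7 bond order of 1.24. The bond order of C4-C3 at the transition state, 0.37, and that of C2-H2, 0.35, are about the same. The three forming and breaking bonds have made 63% of their change in bond order on average at the transition state. The blind forecast that the transition state would be late holds: the transition state is late.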